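What could the forecaster see, and what was hidden from it? It had the two drawn structures, `[N:8]#[C:1][CH2:7][C@H]1CO1` and `[C-]#[N+]C[C@H]1CO1`, the two bonds that change, and the method to be used. It had no number from the calculation.

The drawings already say a good deal. The methylene carbon C7 is joined to C1 of the cyano group on the reactant side and to N8 on the product side. C1-C7 breaks and N8-C7 forms. C1, N8 and C7 make a ring of three atoms while this happens. The oxirane ring and its stereocentre are drawn the same on both sides.

How high should the climb be? The forecaster reasoned that a plain methylene would be a poor migrating group, with nothing to support a bridged arrangement. It expected the product to be the less stable isomer, so that the forward barrier would have to exceed the reverse one by that difference. Where should the saddle point lie? The forecaster argued that a step of this kind should have its transition state shifted toward the product side. How long should the partial bonds be? The forecaster pictured both as stretched beyond ordinary bonds, and it expected the forming one to be slightly the longer of the two.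

What has to be known next is the geometry. The calculation starts from a C1-C7 distance of 1.46 Å at the reactant end of the path and ends with an N8-C7 distance of 1.42 Å at the product end of the path. Between them it finds a saddle point with a single imaginary frequency of 460i cm-1, and the path has a single stage. At that point the calculation gives lengths of 1.85 Å for N8-C7 and 1.80 Å for C1-C7 at the transition state.

How far has each bond changed there? A convention is needed for that question: charges are IAO charges and bond orders are Wiberg bond orders in the IAO basis, at B3LYP-D3(BJ)/def2-SVP. By this measure the calculation gives N8-C7 with a bond order of 0.45 at the transition state and C1-C7 with a bond order of 0.54. Expressed as progress, the two forming and breaking bonds have made 46% of their change in bond order on average. The calculation also gives a synchronicity of 0.93 at the transition state.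

Now the energies, which need a convention of their own: what follows is electronic energy at ωB97M-V/def2-TZVP on geometries from B3LYP-D3(BJ)/def2-SVP in the gas phase wherever nothing else is named, with each barrier counted from the minimum at the reactant end of the path. For the step as a whole the calculation gives a reaction energy of 20.9 kcal/mol in electronic energy between the minima at the two ends of the path at ωB97M-V/def2-TZVP//B3LYP-D3(BJ)/def2-SVP in the gas phase. How much does the height depend on the method? According to the calculation, the same saddle point gives a barrier in electronic energy above the minimum at the reactant end of the path in the gas phase of 63.9 kcal/mol at B3LYP-D3(BJ)/def2-SVP, 59.4 kcal/mol at M06-2X/def2-TZVP and 58.6 kcal/mol at ωB97M-V/def2-TZVP.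

That leaves the guesses, one at a time. On the height: the blind forecast of 62.0 kcal/mol for the barrier in electronic energy above the minimum at the reactant end of the path at ωB97M-V/def2-TZVP//B3LYP-D3(BJ)/def2-SVP in the gas phase came out 3.4 kcal/mol too high. On the forming bond: the blind forecast of 1.90 Å for N8-C7 at the transition state came out 0.05 Å too long, which counts as a hit. On the breaking bond: the forecast of 1.85 Å for C1-C7 came out 0.05 Å too long, which counts as a hit. On the place of the saddle point along the path: the blind forecast that the transition state would be late does not hold: this is a central transition state.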